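Bonds to make and bonds to break, named by the labels of the reaction as drawn: `CC(C)(C)/[CH:4]=[N+:3](/C)[O-:8].CC(=O)[C:7]#[CH:5]>>CC(=O)[C:7]1=[CH:5][O:8][N:3](C)[C@H:4]1C(C)(C)C`.

As drawn, from left to right, this step is a 1,3-dipolar cycloaddition of a nitrone to an alkyne.

Which bonds are new? Two bonds form, C4-C7 and O8-C5, and each joins an atom of one molecule to an atom of the other. Nothing breaks outright.

Which bonds keep their atoms and change in order? As drawn, C4-N3 drops to a single bond, and C7-C5 drops to a double bond.

What does the first molecule bring? `CC(C)(C)/[CH:4]=[N+:3](/C)[O-:8]` is the nitrone. Its carbon C4 bears one hydrogen and a tert-butyl group and stands doubly bonded to N3. N3 bears a methyl group and O8. The drawing puts a formal positive charge on N3 and a formal negative charge on O8, which is bonded to nothing else, and the molecule is neutral overall.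

What does the second molecule bring? `CC(=O)[C:7]#[CH:5]` is the alkyne, with a triple bond between C7 and C5. C5 is the terminal carbon and bears one hydrogen. C7 bears an acetyl group, which stands as the same group on both sides of the reaction.

Which end meets which? C4 of the nitrone is joined to C7, the alkyne carbon with the acetyl group. O8 is joined to C5, the alkyne carbon with the hydrogen.

What shape do the reacting atoms take? At the saddle point they form a ring of five atoms.

What is new in the product? `CC(=O)[C:7]1=[CH:5][O:8][N:3](C)[C@H:4]1C(C)(C)C` holds a ring of five atoms, closed by the two new bonds, with a double bond between C7 and C5 and no formal charges. C4 now bears four different neighbours and is drawn as one stereocentre.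

Counted from the separated molecules; in this class two molecules meet at the saddle point; all at B3LYP-D3(BJ)/def2-SVP, geometries and harmonic frequencies too, as ideal gases at 298.15 K and 1 atm each.

The Gibbs free energy of activation is the electronic barrier plus the changes in zero-point energy and thermal enthalpy, plus the entropy term, which is minus the temperature times the change in entropy.

The barrier goes from 4.4 kcal/mol in electronic energy to 18.4 kcal/mol in free energy: by +14.0 kcal/mol.

Two molecules become one unit at the saddle point, so free motion turns into vibration: the entropy term alone comes to +13.1 kcal/mol.

201 reactions of the class are counted: their median correction is +13.1 kcal/mol, and four of five run from +12.0 kcal/mol to +14.2 kcal/mol; here it lies inside that range.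

What to try on a further reaction of the class: add 13.1 kcal/mol, allow a margin of 1.1 kcal/mol; at least four cases in five stayed inside that.

This reaction's own sum, 17.5 kcal/mol, misses the computed 18.4 kcal/mol by 0.9 kcal/mol: inside the margin.

How often such an estimate holds was counted on some computed cases of the class; for further cases it may hold less often.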